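We start with what sits on the reacting atoms. In `[BH3-:4][NH3+:6]` boron B4 carries the hydrogen H4, nitrogen N6 carries the hydrogen H6, and B4 is bonded to N6. In `C[C:8](C)=[N:2]c1c(F)c(F)c(F)c(F)c1F` the imine carbon C8 bears two methyl groups and the imine nitrogen N2 bears a pentafluorophenyl ring. The whole step as drawn is `[BH3-:4][NH3+:6].C[C:8](C)=[N:2]c1c(F)c(F)c(F)c(F)c1F>>[BH2:4][NH2:6].C[CH:8](C)[NH:2]c1c(F)c(F)c(F)c(F)c1F`. The step drawn here, read from left to right, is a transfer of two hydrogens from an amine borane to an imine. The B4-H4 and H6-N6 bonds break, and the H4-C8 and H6-N2 bonds form.

What height would we look for from the drawing alone? The forecaster reasoned that the pentafluorophenyl group would make C8 more electrophilic and would ease the hydride transfer. It expected the same group to reduce the basicity of N2. It reasoned that the two methyl groups on C8 would reduce the electrophilicity of that carbon and would raise the barrier. The forecaster thought that forming the aminoborane would cost energy. It expected the saturation of the carbon-nitrogen double bond to release considerably more than that. The whole step should therefore come out downhill.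

Now to the calculation: what follows is electronic energy at ωB97M-V/def2-TZVP on geometries from B3LYP-D3(BJ)/def2-SVP in the gas phase wherever nothing else is named, with each barrier counted from the separated molecules. The calculation finds a barrier in electronic energy above the separated molecules at ωB97M-V/def2-TZVP//B3LYP-D3(BJ)/def2-SVP in the gas phase that comes to 11.2 kcal/mol. As to the height of the saddle point, the blind forecast of 22.0 kcal/mol for the barrier in electronic energy above the separated molecules at ωB97M-V/def2-TZVP//B3LYP-D3(BJ)/def2-SVP in the gas phase lies 10.8 kcal/mol over the calculated value.

Let us walk through the kinds of energy at this saddle point. Zero-point energy comes first, with a barrier in electronic energy with zero-point energy above the separated molecules at ωB97M-V/def2-TZVP//B3LYP-D3(BJ)/def2-SVP in the gas phase that comes to 10.5 kcal/mol. Enthalpy follows with a barrier in enthalpy above the separated molecules at ωB97M-V/def2-TZVP//B3LYP-D3(BJ)/def2-SVP in the gas phase that comes to 9.3 kcal/mol. Free energy gives a barrier in free energy (harmonic, 1 atm) above the separated molecules at ωB97M-V/def2-TZVP//B3LYP-D3(BJ)/def2-SVP in the gas phase that comes to 22.7 kcal/mol. Grimme's treatment of low modes gives each vibration an entropy between that of a harmonic oscillator and that of a free rotor, closer to the rotor the softer the vibration, while zero-point energy and enthalpy stay harmonic. Treating the low modes that way gives a barrier in free energy (low modes after Grimme, 1 atm) above the separated molecules at ωB97M-V/def2-TZVP//B3LYP-D3(BJ)/def2-SVP in the gas phase that comes to 23.0 kcal/mol. Then we change the standard state, and the harmonic free energy stands at a barrier in free energy (harmonic, 1 M) above the separated molecules at ωB97M-V/def2-TZVP//B3LYP-D3(BJ)/def2-SVP in the gas phase that comes to 20.8 kcal/mol. With the low modes treated after Grimme, the same change gives a barrier in free energy (low modes after Grimme, 1 M) above the separated molecules at ωB97M-V/def2-TZVP//B3LYP-D3(BJ)/def2-SVP in the gas phase that comes to 21.1 kcal/mol.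

We keep those geometries and change only the method. On the geometries optimised at B3LYP-D3(BJ)/def2-SVP, the saddle point's and those of the minima on both sides, the barrier in electronic energy above the separated molecules in the gas phase comes to 2.4 kcal/mol at B3LYP-D3(BJ)/def2-SVP, 7.4 kcal/mol at M06-2X/6-311+G(d,p), 8.5 kcal/mol at ωB97X-D/6-311+G(d,p), 4.3 kcal/mol at ωB97X-D/def2-SVP and 11.2 kcal/mol at ωB97M-V/def2-TZVP. Let us take the shifts one at a time. To begin, set against B3LYP-D3(BJ)/def2-SVP, M06-2X/6-311+G(d,p)//B3LYP-D3(BJ)/def2-SVP raises the barrier, counted from the separated molecules, by 5.0 kcal/mol, both in electronic energy in the gas phase. Next on the board, set against B3LYP-D3(BJ)/def2-SVP, ωB97X-D/6-311+G(d,p)//B3LYP-D3(BJ)/def2-SVP raises the barrier, counted from the separated molecules, by 6.1 kcal/mol, both in electronic energy in the gas phase. And for the third, set against B3LYP-D3(BJ)/def2-SVP, ωB97X-D/def2-SVP//B3LYP-D3(BJ)/def2-SVP raises the barrier, counted from the separated molecules, by 2.0 kcal/mol, both in electronic energy in the gas phase.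

Where does the step lead? The path ends in a -18.8 kcal/mol reaction energy in electronic energy between the minima at the two ends of the path at ωB97M-V/def2-TZVP//B3LYP-D3(BJ)/def2-SVP in the gas phase. The geometry's own method gives a -19.3 kcal/mol reaction energy in electronic energy between the minima at the two ends of the path at B3LYP-D3(BJ)/def2-SVP in the gas phase. The separated molecules give a -28.0 kcal/mol reaction energy in electronic energy between the separate, relaxed molecules of the two sides at ωB97M-V/def2-TZVP//B3LYP-D3(BJ)/def2-SVP in the gas phase. The blind forecast of -15.0 kcal/mol for the reaction energy in electronic energy between the separate, relaxed molecules of the two sides at ωB97M-V/def2-TZVP//B3LYP-D3(BJ)/def2-SVP in the gas phase lies 13.0 kcal/mol over the calculated value.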